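Two nitrones are set against the same alkyne, `[CH:3]#[C:2]C`. In `[CH2:7]=[N+:4]([O-:1])CC` the nitrogen N4 carries an ethyl group, and in `[CH2:7]=[N+:4]([O-:1])c1ccccc1` it carries a phenyl group; everything else is drawn alike. N4 is bonded to the methylene carbon C7 and to the oxygen O1. It bears a formal positive charge, while O1 bears a formal negative charge. In the alkyne, C2 carries the methyl group and C3 carries a hydrogen. The labelled reaction of the ethyl member is `CC[N+:4](=[CH2:7])[O-:1].C[C:2]#[CH:3]>>CC[N:4]1[CH2:7][C:2](C)=[CH:3][O:1]1`. Two bonds form, C7-C2 and O1-C3, and the reacting atoms make up a ring of five atoms at the transition state. The group that varies stands on N4, an atom that forms no new bond, directly next to C7 and O1, the two nitrone atoms that do.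

From these structures one would expect the two groups to act through the electrons of the nitrone, with no direct contact at the forming bonds. The forecaster reasoned that the phenyl group would share the nitrone pi electrons through conjugation and would settle the reactant. It reasoned that part of this conjugation should be lost on the way to the transition state. The forecaster mistakenly argued that the orbital gap to the alkyne would widen for the phenyl member, when in fact conjugation lowers the nitrone LUMO and narrows its gap to the alkyne HOMO. It thought that the ethyl group would act as a mild donor with no conjugation to give up. The forecaster expected the ethyl member to have the lower barrier. It guessed a gap that should reflect the distance of the group from the forming bonds.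

Energies are given in electronic energy at ωB97M-V/def2-TZVP//B3LYP-D3(BJ)/def2-SVP in the gas phase, unless something else is named, and a barrier is counted from the separated molecules. On the direction of the effect, the blind forecast that the ethyl member would have the lower barrier does not hold: the barrier in electronic energy above the separated molecules at ωB97M-V/def2-TZVP//B3LYP-D3(BJ)/def2-SVP in the gas phase for the ethyl member, 16.7 kcal/mol, is higher than that for the phenyl member, 13.0 kcal/mol. For the size of the gap, the blind forecast of 2.5 kcal/mol for the gap by which the ethyl member would lie below the other, both barriers taken in electronic energy above the separated molecules at ωB97M-V/def2-TZVP//B3LYP-D3(BJ)/def2-SVP in the gas phase, came out 6.2 kcal/mol too large. In the calculation, the barrier in electronic energy above the separated molecules at ωB97M-V/def2-TZVP//B3LYP-D3(BJ)/def2-SVP in the gas phase of the phenyl member lies 3.7 kcal/mol below that of the ethyl member.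

The transition states come next, one member beside the other. By bond order is meant the Wiberg bond order in the IAO basis, by charge the IAO charge, at B3LYP-D3(BJ)/def2-SVP. How far have C7-C2 and O1-C3 come, the two bonds at the atoms next to N4, how evenly do they change, and what charges sit on C7, O1, C2 and C3? The transition state is early in both members. The two members are about the same in the mean share of their change in bond order that the two forming bonds have made, the charge on C7, the charge on O1, the charge on C2, the charge on C3 and the synchronicity, all at the transition state.

The step ends in the ring of `CC[N:4]1[CH2:7][C:2](C)=[CH:3][O:1]1` for the ethyl member and of `C[C:2]1=[CH:3][O:1][N:4](c2ccccc2)[CH2:7]1` for the phenyl member, with five atoms in it: N4, C7, C2, C3 and O1. On the energy of this step, the reaction energy in electronic energy between the separate, relaxed molecules of the two sides at ωB97M-V/def2-TZVP//B3LYP-D3(BJ)/def2-SVP in the gas phase for the phenyl member, -51.2 kcal/mol, is lower than that for the ethyl member, -48.0 kcal/mol. A final look goes to the barriers once more: the barrier in electronic energy above the separated molecules at B3LYP-D3(BJ)/def2-SVP in the gas phase for the ethyl member, 12.0 kcal/mol, is higher than that for the phenyl member, 7.8 kcal/mol.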